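Structures before anything else. The step as drawn is `N#Cc1ccc([N:5]=[N+:8]=[N-:2])cc1.CO[C:6](C)=[CH2:3]>>CO[C@:6]1(C)[N:5](c2ccc(C#N)cc2)[N:8]=[N:2][CH2:3]1`.

I take the azide to begin with. Its nitrogens run N5, N8, N2 in a chain. N5 carries the aryl ring, and the cyano group stands para to N5 on that ring. N8 is the central nitrogen, with the formal plus charge. N2 is the terminal nitrogen, with the formal minus charge. Now the alkene. C6 and C3 are its two carbons, joined by the double bond. C6 carries a methoxy group and a methyl group. C3 is a methylene end, with two hydrogens on it.

As drawn, from left to right, this step is a 1,3-dipolar cycloaddition of an azide to an alkene.

I count the changes in the drawing. N5 meets C6, and N2 meets C3. N5-C6 forms. N2-C3 forms. N5-N8 drops to a single bond. C6-C3 drops to a single bond. The new ring has five atoms: N5, N8, N2, C3 and C6. So what do I need? A place for the transition state, a height for it, and an order for the two new bonds.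

Before I walk the path, I fix my terms. Unless something else is named, barriers are counted from the complex of the two partners and given in electronic energy, in the gas phase, at B3LYP-D3(BJ)/def2-SVP. Bond orders are Wiberg bond orders in the IAO basis.

I start with N5-C6 and N2-C3. At 26% of the stretch of the path in which the bonds change, the electronic energy at B3LYP-D3(BJ)/def2-SVP in the gas phase is 17.9 kcal/mol above the complex of the two partners, with N5-C6 at 2.42 Å (bond order 0.14), N2-C3 at 2.18 Å (0.30).

Where does the transition state lie? The transition state lies at 35% of the stretch of the path in which the bonds change.

How high does it stand? It carries an 18.7 kcal/mol barrier above the complex of the two partners, in electronic energy at B3LYP-D3(BJ)/def2-SVP in the gas phase. A second calculation on the same geometry gives a 24.6 kcal/mol barrier above the complex of the two partners, in electronic energy at ωB97M-V/def2-TZVP//B3LYP-D3(BJ)/def2-SVP in the gas phase.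

Is that transition state early or late? Early or late is judged here by the bond orders: on average the two forming bonds have come 33% of their way at the transition state (early under 40%, late over 60%), which makes it early; the place on the way, in per cent of the stretch, is a second measure.

Which of the two new bonds has come further there? N2-C3 is further along than N5-C6 at the transition state.

And over the whole stretch, do the two bonds change together or one after the other? Along the path N5-C6 lags behind N2-C3.

I pin that down bond by bond. Where does each one reach the midpoint of its change? N2-C3 has made half of its change by 39% of the stretch of the path in which the bonds change. N5-C6 has made half of its change by 65% of that stretch.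

The path has a single stage.

I return to N5-C6 and N2-C3. At 49% of the stretch of the path in which the bonds change, the electronic energy at B3LYP-D3(BJ)/def2-SVP in the gas phase is 16.0 kcal/mol above the complex of the two partners, with N5-C6 at 2.23 Å (bond order 0.32), N2-C3 at 1.80 Å (0.68).

From the point at 49% of that stretch the energy has 35.8 kcal/mol yet to fall to the minimum at the product end of the path. The calculation gives a reaction energy of -19.8 kcal/mol between the minima at the two ends of the path, in electronic energy at B3LYP-D3(BJ)/def2-SVP in the gas phase.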